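Bonds to make and break in `C[C:1](C)=[CH:6][N+](=O)[O-].C1CC1[C:10](=[O:7])[O:2][OH:3]>>C[C:1]1(C)[C@@H:6]([N+](=O)[O-])[O:3]1.C1CC1[C:10]([OH:7])=[O:2]`: C1-O3, C6-O3 and H3-O7 form; O3-H3 and O3-O2 break. Reading the drawing, O3 is the end oxygen of the peracid, carrying H3, and O2 links it to C10. C1 carries two methyl groups, and C6 carries the nitro group and one hydrogen. O3 parts from O2 and bonds to both of these carbons, and C1, C6 and O3 make up a three-membered ring in the product. C1-C6 drops to a single bond. H3 ends up on O7, the oxygen drawn double to C10 on the left, so C10-O7 drops to a single bond and O2-C10 rises to a double bond. The cyclopropane ring on C10 is drawn alike on both sides. The step drawn here, read from left to right, is an epoxidation of an alkene by a peracid (the Prilezhaev reaction).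

The saddle point and the minima on both sides were optimised at B3LYP-D3(BJ)/def2-SVP. Every other level in these notes is a single point on those geometries. Open questions: how high is the barrier at the geometry's own level, what do the other two levels give for it, and how far does each one differ from the geometry's own level?

Convention for these notes: energies are given in electronic energy at B3LYP-D3(BJ)/def2-SVP in the gas phase and a barrier is counted from the separated molecules, unless something else is named. Start at home, where the calculation gives a 16.0 kcal/mol barrier at B3LYP-D3(BJ)/def2-SVP in the gas phase, in electronic energy, above the separated molecules. For the whole step, left side to right side, there is a -49.1 kcal/mol reaction energy at B3LYP-D3(BJ)/def2-SVP in the gas phase, in electronic energy, between the separate, relaxed molecules of the two sides.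

Now only the basis set changes, which brings in B3LYP-D3(BJ)/6-31G(d). On the same geometries the saddle point stands at a 15.2 kcal/mol barrier at B3LYP-D3(BJ)/6-31G(d)//B3LYP-D3(BJ)/def2-SVP in the gas phase, in electronic energy, above the separated molecules. Its counterpart for the whole step is a -46.3 kcal/mol reaction energy at B3LYP-D3(BJ)/6-31G(d)//B3LYP-D3(BJ)/def2-SVP in the gas phase, in electronic energy, between the separate, relaxed molecules of the two sides. Against home: set against B3LYP-D3(BJ)/def2-SVP, B3LYP-D3(BJ)/6-31G(d)//B3LYP-D3(BJ)/def2-SVP moves the barrier, counted from the separated molecules, by 0.8 kcal/mol: the two values count as about the same; both barriers are in electronic energy in the gas phase.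

Next the basis set of the geometry's level stays and the functional changes, which brings in ωB97X-D/def2-SVP. Here the saddle point comes out with a 26.7 kcal/mol barrier at ωB97X-D/def2-SVP//B3LYP-D3(BJ)/def2-SVP in the gas phase, in electronic energy, above the separated molecules. The two sides of the step are separated by a -55.4 kcal/mol reaction energy at ωB97X-D/def2-SVP//B3LYP-D3(BJ)/def2-SVP in the gas phase, in electronic energy, between the separate, relaxed molecules of the two sides. Last comparison with home: set against B3LYP-D3(BJ)/def2-SVP, ωB97X-D/def2-SVP//B3LYP-D3(BJ)/def2-SVP raises the barrier, counted from the separated molecules, by 10.7 kcal/mol; both barriers are in electronic energy in the gas phase.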